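`C=[C:9](C)[C:1](=O)O.N/[CH:8]=[CH:5]\N`

What changes when methacrylic acid meets this diamino alkene, and how high is the barrier of that step?

Start with a ring of four atoms, the reacting atoms at the saddle point: C1, C9, C5 and C8. The step as drawn is `C=[C:9](C)[C:1](=O)O.N/[CH:8]=[CH:5]\N>>C=[C:9](C)[CH:5](N)[CH:8](N)[C:1](=O)O`. What changes in this step is this: two carbon-carbon bonds form, a carbon-carbon bond breaks and a carbon-carbon double bond becomes a single bond; the class of this step holds steps that start from two molecules, taken from a public data set and computed anew, that share one pattern of such changes with it. In the steps of one class the same bonds change and the same ones share an atom; the members have at most 10 non-hydrogen atoms.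

Now take the two molecules in turn. One is methacrylic acid. Its C9 is an alkene carbon that carries a methylene end through a double bond, a methyl group, and C1 through a single bond. C1 is the carbon of the carboxylic acid group, with its carbonyl oxygen and its hydroxyl group. The other molecule is ethene with one amino group on each carbon, and the two amino groups are drawn cis. Its C5 and C8 are joined by the double bond, and each bears one amino group and one hydrogen.

Now the changes, atom by atom. The C1-C9 bond breaks, and this parts the carboxylic acid group from C9. The C1-C8 bond forms, and this joins that group to C8. The C9-C5 bond forms, and this joins the alkene carbon of the acid to C5. The C5-C8 bond drops to a single bond. In the product, a diamino acid, the pair C5 and C8 stands between C9 and C1, and each of the two is a saturated carbon bearing an amino group, a hydrogen and two carbon neighbours.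

Measured from the separated molecules, the two barriers share one level, B3LYP-D3(BJ)/def2-SVP in the gas phase, which also gave geometries and harmonic frequencies; in this class two molecules meet at the saddle point. To the electronic barrier is added the change in zero-point energy, the energy that a molecule's vibrations keep even at absolute zero. With zero-point energy the barrier of this step reads 53.3 kcal/mol, in electronic energy 52.7 kcal/mol: they differ by the correction, +0.6 kcal/mol. 186 steps counted for the class: a median correction of +0.9 kcal/mol, four in five between +0.1 kcal/mol and +1.5 kcal/mol; this step's correction lies inside that range. On a further step of the class add 0.9 kcal/mol to the electronic barrier and keep a margin of 0.8 kcal/mol: that held in at least four of five counted steps. Tried on this step: 52.7 kcal/mol and 0.9 kcal/mol add up to 53.6 kcal/mol; the calculation gives 53.3 kcal/mol: 0.3 kcal/mol off, inside the margin.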